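Student: Which bonds have to be made and broken in `[N-:4]=[N+:2]=[O:5].C/[CH:3]=[CH:9]\CC#N>>C[C@H:3]1[O:5][N:2]=[N:4][C@H:9]1CC#N`?

Tutor: Two bonds form, O5-C3 and N4-C9. As drawn, from left to right, this step is a 1,3-dipolar cycloaddition of nitrous oxide to an alkene. In `[N-:4]=[N+:2]=[O:5]`, O5 is bonded to the central nitrogen N2, and the terminal nitrogen N4 carries the formal negative charge. In `C/[CH:3]=[CH:9]\CC#N`, C3 bears the methyl group and C9 bears a methylene with the cyano group on it; these two substituents stand cis across C3-C9, and each of the two carbons carries one hydrogen. No bond breaks as drawn: O5-N2 drops to a single bond, and C3-C9 drops to a single bond. The product `C[C@H:3]1[O:5][N:2]=[N:4][C@H:9]1CC#N` is a neutral five-membered ring, in which C3 and C9 are stereocentres, each still bearing its hydrogen and its substituent.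

On geometries from B3LYP-D3(BJ)/def2-SVP throughout: electronic energies in the gas phase, with barriers from the separated molecules. Between M06-2X/def2-TZVP and ωB97M-V/def2-TZVP this step's barrier moves by -2.8 kcal/mol: from 30.5 kcal/mol to 27.7 kcal/mol. The moves of 284 steps computed alike in its class have the median -2.9 kcal/mol; the middle eight tenths reach from -3.3 kcal/mol to -2.6 kcal/mol: this step lies inside that span. For a next step computed alike expect the barrier at ωB97M-V/def2-TZVP within 0.4 kcal/mol of its barrier at M06-2X/def2-TZVP plus the class's median: it held in eight of ten or more of these steps. Taken as it is, this step's barrier at M06-2X/def2-TZVP misses the one at ωB97M-V/def2-TZVP by 2.8 kcal/mol; once the median is added the distance is 0.1 kcal/mol (the sum: 27.6 kcal/mol): within the allowance. This step belongs to the 284 steps counted.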